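`O=[C:9]=[C:2](Cl)Cl.C1COC(C[C:1]#[CH:7])O1`

The bonds to be made are C2-C7 and C9-C1, in the reaction `O=[C:9]=[C:2](Cl)Cl.C1COC(C[C:1]#[CH:7])O1>>O=[C:9]1[C:2](Cl)(Cl)[CH:7]=[C:1]1CC1OCCO1`. C2 is the ketene carbon that carries both chlorines, and C9 is its carbonyl carbon. C7 is the alkyne carbon that still carries hydrogen, and C1 is the alkyne carbon that carries the methylene group leading to the ring with its two oxygens. No bond is drawn as broken outright. C2-C9 drops to a single bond. C1-C7 is drawn as a triple bond on the left and as a double bond on the right. The new bonds join C9, C2, C7 and C1 in one ring, and the carbonyl oxygen and both chlorines remain on the atoms that held them. The ring with two oxygens and its methylene link are drawn alike on both sides.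

The step drawn here, read from left to right, is a [2+2] cycloaddition of a ketene with an alkyne to a cyclobutenone.

Reading the structures leaves questions open. How high is the saddle point that separates the two molecules from the ring? And when a discussion quotes the barrier of this saddle point, what exactly is being quoted? One saddle point can carry several correct numbers, each tied to the way its energy was obtained. A convention comes before any number: unless the sentence names something else, read every energy as electronic energy at ωB97M-V/def2-TZVP on geometries from B3LYP-D3(BJ)/def2-SVP in the gas phase and every barrier as measured from the separated molecules. The step faces a 19.5 kcal/mol barrier above the separated molecules, in electronic energy at ωB97M-V/def2-TZVP//B3LYP-D3(BJ)/def2-SVP in the gas phase.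

That figure belongs to one level of theory. What does the same saddle point give when the structures stay and only the level changes? One set of structures, the saddle point and the minima on both sides as optimised at B3LYP-D3(BJ)/def2-SVP, gives a barrier in electronic energy above the separated molecules in the gas phase of 13.0 kcal/mol at B3LYP-D3(BJ)/def2-SVP, 16.4 kcal/mol at M06-2X/6-31G(d), 20.0 kcal/mol at M06-2X/def2-TZVP, 17.5 kcal/mol at ωB97X-D/6-311+G(d,p) and 19.5 kcal/mol at ωB97M-V/def2-TZVP.

How far does each level stand from the level that produced the geometries? The comparison begins here: set against B3LYP-D3(BJ)/def2-SVP, M06-2X/6-31G(d)//B3LYP-D3(BJ)/def2-SVP raises the barrier, counted from the separated molecules, by 3.4 kcal/mol; both barriers are in electronic energy in the gas phase. The second comparison uses the same reference: set against B3LYP-D3(BJ)/def2-SVP, M06-2X/def2-TZVP//B3LYP-D3(BJ)/def2-SVP raises the barrier, counted from the separated molecules, by 7.0 kcal/mol; both barriers are in electronic energy in the gas phase. The third comparison keeps that reference: set against B3LYP-D3(BJ)/def2-SVP, ωB97X-D/6-311+G(d,p)//B3LYP-D3(BJ)/def2-SVP raises the barrier, counted from the separated molecules, by 4.5 kcal/mol; both barriers are in electronic energy in the gas phase.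

Where does the step lead?

The step has a reaction energy of -55.0 kcal/mol between the minima at the two ends of the path, in electronic energy at B3LYP-D3(BJ)/def2-SVP in the gas phase.

It also has a reaction energy of -54.2 kcal/mol between the minima at the two ends of the path, in electronic energy at ωB97M-V/def2-TZVP//B3LYP-D3(BJ)/def2-SVP in the gas phase.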